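What sits on the reacting atoms? On the left you have the nitrone `C1CC1[N+:5](=[CH2:6])[O-:2]`: N5 carries the positive charge, a cyclopropyl group and O2 with its negative charge, and a double bond joins N5 to the methylene end C6. Beside it stands `C[CH:3]=[S:1]`, where C3 is double-bonded to S1 and bears a methyl group and a hydrogen. On the right you have one molecule, `C[C@@H:3]1[O:2][N:5](C2CC2)[CH2:6][S:1]1`.

As drawn, from left to right, this step is a 1,3-dipolar cycloaddition of a nitrone to a thiocarbonyl group.

What does the product ring contain? It has five atoms: C3, O2, N5, C6 and S1. Which bonds are new? C6-S1 forms, and O2-C3 forms. Which bonds are gone? As drawn, no sigma bond breaks, but one bond of each double bond is lost: C6-N5 drops to a single bond, and S1-C3 drops to a single bond. The formal charges on N5 and O2 are gone from the drawing. C3 is now a stereocentre, bearing the methyl group, a hydrogen, O2 and S1.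

The geometries come from B3LYP-D3(BJ)/def2-SVP and stay the same at both levels; all energies are electronic energies in the gas phase; reaction energies are differences between the separate, relaxed molecules of the two sides.

At B3LYP-D3(BJ)/def2-SVP this step's reaction energy is -30.8 kcal/mol; at B3LYP-D3(BJ)/def2-TZVP it is -26.5 kcal/mol; that is a shift of +4.3 kcal/mol.

For this class (40 counted steps), the shift has its median at +5.3 kcal/mol; +4.3 kcal/mol to +7.0 kcal/mol holds eight of ten; this step is among those counted and lies at the lower end of that span.

With a further step of this class in hand, the class's rule gives its reaction energy at B3LYP-D3(BJ)/def2-TZVP as the one at B3LYP-D3(BJ)/def2-SVP plus 5.3 kcal/mol; the margin is 1.7 kcal/mol, as far as that span reaches from the median; such a margin covers the move from one level to the other and says nothing of the error left at the second.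

Worked on this step, -30.8 kcal/mol plus 5.3 kcal/mol makes -25.5 kcal/mol; at B3LYP-D3(BJ)/def2-TZVP the calculation gives -26.5 kcal/mol, 1.0 kcal/mol away, inside the margin.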